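Which bonds have to be made and broken in `CO[C:2](=[O:5])[CH-:4][N+:3]#[C:8]c1ccc(F)cc1>>CO[c:2]1[o:5][c:8](-c2ccc(F)cc2)[n:3][cH:4]1`?

The step drawn here, read from left to right, is a ring closure of a C-acyl nitrile ylide to an oxazole.

One bond is made: C8-O5 forms and closes the ring. The drawing has no bond that breaks outright. C2-O5 drops to a single bond, C4-C2 rises to a double bond, and C8-N3 drops from a triple to a double bond.

What is the starting molecule? It is a methyl ester. Its carbonyl carbon C2 is double-bonded to O5 and carries the methoxy group and C4. C4 bears one hydrogen and the formal negative charge, and it is joined to N3, which bears the formal positive charge. N3 is triply bonded to C8, and C8 carries a phenyl ring with fluorine at the para position.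

Which atoms meet? O5 and C8 do, the carbonyl oxygen and the end carbon of the triple bond, linked in the reactant through C2, C4 and N3.

What does the product look like? It is a neutral five-membered ring, running C2, O5, C8, N3, C4 and back to C2.

The barriers told here are electronic energies, all at B3LYP-D3(BJ)/def2-SVP; nothing was optimised in a solvent model: the gas-phase geometries are kept, and the energy in such a model is computed on them as they are; each barrier stands above the reactant at its lowest located minimum. For this step a barrier of 7.1 kcal/mol in the gas phase stands beside one of 8.3 kcal/mol in a conductor-like polarizable continuum model of toluene: a change of +1.2 kcal/mol. With 38 steps of this class counted, the same change of medium shifts the barrier by +0.6 kcal/mol in the median, and by +0.3 kcal/mol to +0.9 kcal/mol in eight of ten; this step, itself counted, lies above that span. With a further step of the class in view, add 0.6 kcal/mol to its barrier in the gas phase to estimate the one in the conductor-like model of toluene; the margin that goes with the estimate is 0.3 kcal/mol, the span's greatest distance from the median; that margin is on the change of medium alone. Taking this step as the case, 7.1 kcal/mol plus 0.6 kcal/mol is 7.7 kcal/mol; the barrier computed in the conductor-like model of toluene is 8.3 kcal/mol, and that leaves 0.6 kcal/mol, outside the margin; with nothing added the gap would be 1.2 kcal/mol.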